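A: The step as drawn is `FC(F)(F)[C:1]([CH2:3][C@@H:4](c1ccccc1)[CH:5]=[CH2:2])=[CH2:7]>>FC(F)(F)[C:1](=[CH2:3])[CH2:7][CH2:2]/[CH:5]=[CH:4]/c1ccccc1`. C2-C7 has to form and C4-C3 has to break.

B: And the bonds on either side of those two?

A: C2-C5 drops to a single bond and C1-C7 drops to a single bond, while C5-C4 rises to a double bond and C3-C1 rises to a double bond.

B: Where do the groups end up?

A: C1 carries the trifluoromethyl group on both sides of the arrow. C4 is a stereocentre in the reactant, with the phenyl group on it. In the product C4 is double-bonded to C5 and still carries the phenyl group, while C7 and C2 stand as neighbouring methylene groups in the chain. The step drawn here, read from left to right, is a Cope rearrangement.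

B: What does the calculation have between the two minima?

A: At the saddle point the reacting atoms form a ring of six atoms, a chair. That saddle point and the minima on both sides were optimised at B3LYP-D3(BJ)/def2-SVP, in the gas phase. Every other level here is a single point on those structures.

B: Then the open questions are these. How high is the barrier at the level of the geometry? What do the other levels give on the same structures? And what separates each of them from the geometry's own level?

A: Unless something else is named, an energy here is an electronic energy at B3LYP-D3(BJ)/def2-SVP in the gas phase, and a barrier is counted from the reactant at its lowest located minimum. The step has a barrier of 27.2 kcal/mol in electronic energy above the reactant at its lowest located minimum at B3LYP-D3(BJ)/def2-SVP in the gas phase.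

B: And the next single point?

A: That single point gives a barrier of 26.3 kcal/mol in electronic energy above the reactant at its lowest located minimum at B3LYP-D3(BJ)/6-31G(d)//B3LYP-D3(BJ)/def2-SVP in the gas phase.

B: And the one after it?

A: This single point yields a barrier of 31.2 kcal/mol in electronic energy above the reactant at its lowest located minimum at M06-2X/6-311+G(d,p)//B3LYP-D3(BJ)/def2-SVP in the gas phase.

B: Now the remaining pair.

A: The first of the pair gives a barrier of 34.2 kcal/mol in electronic energy above the reactant at its lowest located minimum at ωB97X-D/def2-SVP//B3LYP-D3(BJ)/def2-SVP in the gas phase. The second gives a barrier of 33.7 kcal/mol in electronic energy above the reactant at its lowest located minimum at ωB97X-D/def2-TZVP//B3LYP-D3(BJ)/def2-SVP in the gas phase.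

B: What about the two ends of the step, reactant against product?

A: The step has a reaction energy of -4.4 kcal/mol in electronic energy between the separate, relaxed molecules of the two sides at B3LYP-D3(BJ)/def2-SVP in the gas phase. Next, in the same order, stand a reaction energy of -4.5 kcal/mol in electronic energy between the separate, relaxed molecules of the two sides at B3LYP-D3(BJ)/6-31G(d)//B3LYP-D3(BJ)/def2-SVP in the gas phase and a reaction energy of -2.4 kcal/mol in electronic energy between the separate, relaxed molecules of the two sides at M06-2X/6-311+G(d,p)//B3LYP-D3(BJ)/def2-SVP in the gas phase. The remaining two single points give a reaction energy of -3.2 kcal/mol in electronic energy between the separate, relaxed molecules of the two sides at ωB97X-D/def2-SVP//B3LYP-D3(BJ)/def2-SVP in the gas phase and a reaction energy of -3.3 kcal/mol in electronic energy between the separate, relaxed molecules of the two sides at ωB97X-D/def2-TZVP//B3LYP-D3(BJ)/def2-SVP in the gas phase.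

B: Back to the barrier. What separates each level from the geometry's own? Keep the same order.

A: In electronic energy in the gas phase, the change from B3LYP-D3(BJ)/def2-SVP to B3LYP-D3(BJ)/6-31G(d)//B3LYP-D3(BJ)/def2-SVP moves the barrier, counted from the reactant at its lowest located minimum, by 0.9 kcal/mol, which counts as about the same.

B: And the next one?

A: In electronic energy in the gas phase, the change from B3LYP-D3(BJ)/def2-SVP to M06-2X/6-311+G(d,p)//B3LYP-D3(BJ)/def2-SVP raises the barrier, counted from the reactant at its lowest located minimum, by 4.0 kcal/mol.

B: The remaining pair?

A: In electronic energy in the gas phase, the change from B3LYP-D3(BJ)/def2-SVP to ωB97X-D/def2-SVP//B3LYP-D3(BJ)/def2-SVP raises the barrier, counted from the reactant at its lowest located minimum, by 7.0 kcal/mol. In electronic energy in the gas phase, the change from B3LYP-D3(BJ)/def2-SVP to ωB97X-D/def2-TZVP//B3LYP-D3(BJ)/def2-SVP raises the barrier, counted from the reactant at its lowest located minimum, by 6.5 kcal/mol.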